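You asked which bonds change in this step: `[RhH:4]<-1(<-[P](C)(C)C)(<-[C-]#[O+])(<-[CH:1](=[CH2:5]1)[C@@H]1CC(=O)c2cc(Cl)ccc2N1C(=O)OC)<-[C-:3]#[O+]>>[Rh:4](<-[P](C)(C)C)(<-[C-]#[O+])(<-[C-:3]#[O+])[C@@H:1]([C@H]1N(c2ccc(Cl)cc2C(=O)C1)C(=O)OC)[CH3:5]`. As drawn, C5-H4 forms, and Rh4-H4 and Rh4-C5 break. What happens here is a hydride shift from rhodium to the end carbon of a bound alkene. An arrow in the drawing shows a ligand atom that lends electrons to the metal, and neighbouring carbons with arrows are held side-on as one unit. A neural network potential named OrbMol v2 gave both energies and geometries. At the start Rh4 holds trimethylphosphine and two carbon monoxide ligands. The alkene carbon C1 also carries a ring of carbons and a nitrogen, fused to a benzene ring bearing chlorine; this ring holds a ketone, and its nitrogen bears a methoxycarbonyl group. The alkene starts turned across the bond from Rh4 to H4 and must line up on the way.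

A forecaster who had the kind of step, the drawing and a short note on the start, and no number, reasoned as follows. The forecaster took the start for a rhodium hydride with the alkene lying roughly perpendicular to the Rh4-H4 bond, and judged that turning it until C1 and C5 lay nearly in one plane with Rh4 and H4 cost back-donation from a metal already drained by its carbonyls, a loss that made up much of the barrier. It thought the ring on C1, with the carbamate on its nitrogen, crowded the phosphine and carbonyl and made the climb somewhat harder, while the electron-poor ring loosened the alkene's hold and helped a little. It pictured the product as an unsaturated secondary alkyl that had traded a rhodium-hydrogen bond and an alkene hold for a carbon-hydrogen bond and a hindered rhodium-carbon bond, perhaps with some comfort from a nearby carbon-hydrogen contact or the carbamate oxygen. That balance led it to call the step slightly downhill. It placed the saddle point early to middling, as hydride shifts to bound alkenes usually are, with Rh4-H4 only slightly stretched and C5-H4 still long.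

Now for the calculation. OrbMol v2 imitates ωB97M-V/def2-TZVPD, and a small network taught at that level on similar steps corrected the electronic energies. Zero-point energy is missing from the electronic energies, while a hydrogen moves in this step. The measure is gas-phase electronic energy, from the starting minimum. This step has an activation barrier of 14.4 kcal/mol. The path was traced from one initial conformer. For the barrier the guess was 13.0 kcal/mol, 1.4 kcal/mol too low. Counted from the start, the final form is 8.5 kcal/mol lower. The final form faces a return barrier of 22.9 kcal/mol. For end minus start the forecast came to -2.0 kcal/mol, 6.5 kcal/mol too high.

To see the shift itself, follow the atoms in turn. Before the step Rh4-H4 is 1.57 Å, at the saddle point 1.62 Å. On Rh4-H4 at the saddle the forecaster named 1.63 Å, which is 0.01 Å too long. C5-H4 moves from 1.62 Å in the transition state to 1.09 Å after the step. For C5-H4 at the saddle the forecast stood at 1.72 Å, 0.10 Å too long. Rh4-C5 measures 2.26 Å in the transition structure. At the saddle point Rh4-C1 reads 2.14 Å. Before the step C1-C5 is 1.40 Å, at the saddle point 1.43 Å, after the step 1.53 Å. The angle C1-Rh4-H4 measures 78° at the saddle point, and at the saddle point the angle Rh4-H4-C5 comes to 88°. Rh4-C3 goes from 1.93 Å before the step to 1.90 Å in the transition structure. Forms with the ligands rearranged were not computed. This is one step of the cycle, from a complex taken as already formed.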